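What the forecaster has in front of it is what we have on the board: the structures, the bonds that change, the level and the medium. What it does not have is any number of the calculation, so it sees no energy, no length and no bond order. So let us write the step down as it saw it: `C[N:6]([CH2:1][CH:7]=[CH2:3])[C:5](OC(F)(F)F)=[CH2:9]>>C/[N:6]=[C:5](\OC(F)(F)F)[CH2:9][CH2:3][CH:7]=[CH2:1]`.

As drawn, from left to right, this step is a Claisen-type [3,3]-sigmatropic rearrangement of an allyl vinyl or allyl aryl ether, sulfide or amine.

Let us walk round the drawing slowly. N6 carries a methyl group and is bonded to C1 and C5. C1 belongs to the allyl chain, where C7 is double-bonded to the end carbon C3. C5 carries the trifluoromethoxy group and is double-bonded to the methylene end C9. In the product, C9-C3 forms and N6-C1 breaks. C5-N6 rises to a double bond and C1-C7 rises to a double bond, while C9-C5 and C7-C3 each drop to a single bond.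

Now we retell the reasoning from these structures. The forecaster reasoned that the trifluoromethoxy group on C5 would reduce the donor strength of C9. The forecaster thought that this should raise the barrier somewhat. The forecaster argued that the nitrogen should still push electron density toward C9. The forecaster inferred a definite value for the barrier from these opposing effects.

The forecaster assumed that a clearly exothermic step should reach its saddle point on the reactant side. It expected N6-C1 to be stretched but still substantial there. It expected C9-C3 to be just beginning to form. The forecaster reasoned that a polarized array should leave the forming bond rather long. The forecaster concluded that the transition state should be early, with N6-C1 the shorter of the two distances.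

Now we turn to the calculation, and we need a convention for its energies. Unless something else is named, an energy here is an electronic energy at ωB97M-V/def2-TZVP on geometries from B3LYP-D3(BJ)/def2-SVP in the gas phase, and a barrier is counted from the reactant at its lowest located minimum. We begin with the two ends of the step, where the calculation finds a reaction energy in electronic energy between the separate, relaxed molecules of the two sides at ωB97M-V/def2-TZVP//B3LYP-D3(BJ)/def2-SVP in the gas phase that comes to -12.3 kcal/mol. For the climb between them, it gives a 35.8 kcal/mol barrier in electronic energy above the reactant at its lowest located minimum at ωB97M-V/def2-TZVP//B3LYP-D3(BJ)/def2-SVP in the gas phase. The blind forecast of 25.0 kcal/mol for the barrier in electronic energy above the reactant at its lowest located minimum at ωB97M-V/def2-TZVP//B3LYP-D3(BJ)/def2-SVP in the gas phase came out 10.8 kcal/mol too low.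

Next we follow the breaking bond, which starts from N6-C1 at 1.47 Å at the reactant end of the path. Along the path we reach N6-C1 at 1.94 Å at the transition state. The forecast of 1.95 Å for N6-C1 came out 0.01 Å too long, which counts as a hit.

Now for the new bond, which comes to rest at C9-C3 at 1.54 Å at the product end of the path. Going back along the path we meet C9-C3 at 2.20 Å at the transition state. The forecast of 2.30 Å for C9-C3 came out 0.10 Å too long, which counts as a hit.

That leaves the look of the saddle point, and for this we need the electrons. Bond orders are Wiberg bond orders in the IAO basis and charges are IAO charges, at B3LYP-D3(BJ)/def2-SVP. Along the path the bonds change in one stage. Across the ring we read a C9-C3 bond order of 0.37 at the transition state and an N6-C1 bond order of 0.50. Beside them stand a C5-N6 bond order of 1.41 and a C1-C7 bond order of 1.37. The remaining pair shows a C9-C5 bond order of 1.45 and a C7-C3 bond order of 1.53. Counted from the ends of the path, C9-C3 has made 38% of its change in bond order, and N6-C1 has made 48% of its change in bond order. On average the two forming and breaking bonds stand at 43% of their change in bond order. The blind forecast that the transition state would be early does not hold: the saddle point is central.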